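In `C=[C:7]1[O:8][C:9](=O)[C@:1]1(C)C(=O)N(C)C`, each carbon of the ring bears something beyond its ring neighbours. C1 carries a methyl group and a dimethylamide group, the latter attached through its carbonyl carbon, and C1 is the one stereocentre drawn. C7 bears a methylene end through an exocyclic double bond. C9 bears an exocyclic carbonyl oxygen, so C9 and O8 make up the ester linkage of the ring. O8 carries nothing beyond C7 and C9. The step is drawn as `C=[C:7]1[O:8][C:9](=O)[C@:1]1(C)C(=O)N(C)C>>C=[C:7]=[O:8].CN(C)C(=O)[C:1](C)=[C:9]=O`. As drawn, from left to right, this step is a [2+2] cycloreversion of a 4-alkylidene beta-lactone to two ketenes.

The ring is four-membered, and its atoms run C1, C7, O8, C9 and back to C1. All four of its bonds are involved in the change. C1-C7 breaks. C9-O8 breaks. These two bonds share no atom, so the ring opens at two opposite edges and gives two separate molecules. The two remaining ring bonds persist between the same atoms: C1-C9 rises to a double bond, and O8-C7 rises to a double bond. What is new in `C=[C:7]=[O:8]` is the double bond from C7 to O8, which leaves C7 with two double bonds, one to the methylene end and one to O8. What is new in `CN(C)C(=O)[C:1](C)=[C:9]=O` is the double bond from C1 to C9, which leaves C9 with two double bonds, one to C1 and one to its carbonyl oxygen. C1 keeps its methyl group and its dimethylamide group, and its stereocentre is gone.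

On geometries from B3LYP-D3(BJ)/def2-SVP throughout: electronic energies in the gas phase, with barriers from the reactant at its lowest located minimum. This step's barrier reads 50.0 kcal/mol at M06-2X/def2-TZVP and 50.5 kcal/mol at ωB97M-V/def2-TZVP, a move by +0.5 kcal/mol. Eight of ten of the 55 steps of its class computed alike show a move between +0.1 kcal/mol and +1.0 kcal/mol, with a median of +0.5 kcal/mol: this step lies inside that span. The class's median move, +0.5 kcal/mol, is small: what counts on a next step of this class computed alike is the allowance: the barrier at M06-2X/def2-TZVP with the median added came within 0.5 kcal/mol of the barrier at ωB97M-V/def2-TZVP in eight of ten or more of these steps. For this step too the sum came within the allowance: 50.5 kcal/mol, 0.0 kcal/mol from its barrier at ωB97M-V/def2-TZVP; with nothing added the two barriers lie 0.5 kcal/mol apart; this step is one of the 55 steps counted.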